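Start with the acetyl case as drawn: `C/[N+:9]([CH2-:6])=[CH:5]\[C:4](C)=O.c1cncc([C:8]#[CH:2])c1>>C[N:9]1[CH2:6][CH:2]=[C:8](c2cccnc2)[C@@H:5]1[C:4](C)=O`. The three-atom unit `C/[N+:9]([CH2-:6])=[CH:5]\[C:4](C)=O` runs from the methylene end C6, which has the formal negative charge, through N9, which carries a methyl group and the formal positive charge, to C5, and C5 carries the acetyl group through C4. The alkyne `c1cncc([C:8]#[CH:2])c1` offers C8, which bears the pyridine ring, and C2, which bears a hydrogen. The vinyl case looks like this: `C=C/[CH:5]=[N+:9](\C)[CH2-:6].c1cncc([C:8]#[CH:2])c1>>C=C[C@H:5]1[N:9](C)[CH2:6][CH:2]=[C:8]1c1cccnc1`. The alkyne and N9 are untouched; the one thing swapped is the group on C5, now a vinyl group. That swap sits right on a reacting atom. C5-C8 forms at C5, and C6-C2 forms at the other end of the unit. The drawn product holds a ring of five atoms, with N9 in it and the pyridine ring on C8.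

The forecaster reasoned that an acetyl group would pull the negative charge of the unit onto its oxygen. It reasoned that this pull would make the separated reactant sit lower and would lower its filled orbital. It argued that the gap to the empty orbital of the alkyne would then be wider, and that both effects would work against the addition. The forecaster thought that a vinyl group would spread the charge without lowering that orbital much, so the unit should stay ready to attack the alkyne. The forecaster concluded that the vinyl member should have the lower barrier, and that the gap would be moderate.

What follows is electronic energy at ωB97M-V/def2-TZVP on geometries from B3LYP-D3(BJ)/def2-SVP in the gas phase wherever nothing else is named, with each barrier counted from the separated molecules. The blind forecast that the vinyl member would have the lower barrier holds: the barrier in electronic energy above the separated molecules at ωB97M-V/def2-TZVP//B3LYP-D3(BJ)/def2-SVP in the gas phase for the vinyl member, -1.9 kcal/mol, is lower than that for the acetyl member, 2.3 kcal/mol. On the size of the gap, the blind forecast of 2.0 kcal/mol for the gap by which the vinyl member would lie below the other, both barriers taken in electronic energy above the separated molecules at ωB97M-V/def2-TZVP//B3LYP-D3(BJ)/def2-SVP in the gas phase, came out 2.2 kcal/mol too small. Between the two members, the barrier in electronic energy above the separated molecules at ωB97M-V/def2-TZVP//B3LYP-D3(BJ)/def2-SVP in the gas phase of the vinyl member lies 4.2 kcal/mol below that of the acetyl member.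

Now the transition states, one member beside the other. By bond order is meant the Wiberg bond order in the IAO basis, at B3LYP-D3(BJ)/def2-SVP. The group that was swapped stands on C5. The bond to look at next is C5-C8. In the optimised structures, C5-C8 at the transition state of the vinyl member, 2.84 Å, is longer than that bond at the transition state of the acetyl member, 2.74 Å. In bond order, the share of its change in bond order that C5-C8 has made at the transition state of the vinyl member, 7%, is smaller than that at the transition state of the acetyl member, 13%. Then comes the other new bond, at the methylene end. The calculation finds that C6-C2 at the transition state of the vinyl member, 2.41 Å, is longer than that bond at the transition state of the acetyl member, 2.23 Å. On the bond order side, the share of its change in bond order that C6-C2 has made at the transition state of the acetyl member, 29%, is larger than that at the transition state of the vinyl member, 18%.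

Each member can also be read on its own. Inside the acetyl member, C5-C8 at the transition state of the acetyl member, 2.74 Å, is longer than C6-C2, 2.23 Å, and at the transition state of the acetyl member, C6-C2 is further along than C5-C8. Inside the vinyl member, C6-C2 at the transition state of the vinyl member, 2.41 Å, is shorter than C5-C8, 2.84 Å. The transition state is early in both members. The step ends at the products, and there the calculation finds that the reaction energy in electronic energy between the separate, relaxed molecules of the two sides at ωB97M-V/def2-TZVP//B3LYP-D3(BJ)/def2-SVP in the gas phase for the acetyl member, -76.2 kcal/mol, is higher than that for the vinyl member, -83.6 kcal/mol.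

Does the barrier go along with the C6-C2 distance at the transition state?

In this pair the lower barrier in electronic energy above the separated molecules at ωB97M-V/def2-TZVP//B3LYP-D3(BJ)/def2-SVP in the gas phase goes with the longer C6-C2 distance at the transition state.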